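Start with the groups on and next to the reacting atoms in `O=[C:1]1[CH:7]=[C:6](c2ccccc2)[C@H:4]1c1cccnc1>>O=[C:1]=[CH:7]/[C:6](c1ccccc1)=[CH:4]/c1cccnc1`. As drawn, from left to right, this step is an electrocyclic ring opening of a cyclobutenone to a vinylketene.

What do you see on the left? A ring of four carbons, running C1, C7, C6, C4, and closed by the bond between C4 and C1. What sits on C1? A carbonyl oxygen, and C1 bears no hydrogen. C7, next to it, carries one hydrogen and is doubly bonded to C6. C6 carries a phenyl group and no hydrogen. C4 is the saturated carbon of the ring: it carries one hydrogen and a pyridine ring, and the drawing marks it as a stereocentre. Which carbon of the pyridine ring is attached to C4? The one with a single ring carbon between it and the ring nitrogen. So the two aromatic rings stand on neighbouring atoms, C6 and C4, and the carbonyl carbon C1 is bonded to C4 on one side and to C7 on the other.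

Now, which bonds change between the two drawings? C1-C4 breaks: this is the ring bond between the carbonyl carbon and the carbon with the pyridine ring. No bond forms between atoms that were unbonded on the left. The other three changes are changes of order among the atoms of the ring. C1-C7 rises to a double bond. C6-C4 rises to a double bond. C7-C6 drops to a single bond.

What is new on the right? An open chain stands in place of the ring. C1 and C7 now form a ketene unit with the oxygen, and C4 bears a double bond to C6 in place of its bond to C1. The stereocentre at C4 is gone.

Counted from the minimum at the reactant end of the path; in this class one molecule passes through the saddle point; all at B3LYP-D3(BJ)/def2-SVP, geometries and harmonic frequencies too, as an ideal gas at 298.15 K and 1 atm. Added here are the changes in zero-point energy and thermal enthalpy and the entropy term, which is minus the temperature times the change in entropy. This reaction's barrier: 20.0 kcal/mol in electronic energy, 18.9 kcal/mol in free energy; the correction is -1.1 kcal/mol. Four in five of 96 counted reactions of the class show a correction from -2.0 kcal/mol to -1.0 kcal/mol, median -1.4 kcal/mol; here it lies inside that range. What to try on a further reaction of the class: take off 1.4 kcal/mol, allow a margin of 0.6 kcal/mol; at least four cases in five stayed inside that. Here: 20.0 kcal/mol less 1.4 kcal/mol leaves 18.6 kcal/mol, against 18.9 kcal/mol computed: 0.3 kcal/mol apart, inside the margin.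

How often such an estimate holds was counted on some computed cases of the class; for further cases it may hold less often.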